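How does the alkene add to this methyl-bearing ring, and how high is the way there?

Start with what stands on the reacting atoms. The ring of `C[c:11]1[n:10][cH:8][cH:1][n:6][n:7]1` has six atoms, three nitrogens and three carbons. C11 carries the methyl group and stands between N10 and N7. C1 carries a hydrogen, and its ring neighbours are C8 and N6. In `[CH2:5]=[CH:4]CC#N` the double bond joins C4 and C5. C5 is the bare methylene end, and C4 carries the cyanomethyl group. Two bonds form, C11-C5 and C1-C4, and they give the adduct `C[C@@:11]12[CH2:5][C@H:4](CC#N)[C@@H:1]([CH:8]=[N:10]1)[N:6]=[N:7]2`. Inside the old ring, N7-N6 rises to a double bond and N10-C8 rises to a double bond, while C5-C4 drops to a single bond.

Now, what would one foresee from these structures alone? The forecaster pictured a cycloaddition with the ring as the diene and the alkene as the dienophile. It judged the nitrogen-rich ring to be the acceptor and the alkene the donor. Because C11 stood between two nitrogens, the forecaster mistook it for the most electrophilic ring carbon, which in this triazine is C8. The forecaster thought that the methyl on C11 would dampen this site only slightly. The terminal methylene C5 should be the more nucleophilic end of the alkene. The forecaster concluded that C11-C5 should therefore change ahead of C1-C4. It reasoned that the alkene lacked a strong donor and that the cyanomethyl group would work against the pairing. The barrier should pay for both. The forecaster expected the transition state to lie near the middle of the path, since what the ring gave up should be offset by the two new bonds. It also expected one concerted stage, with no intermediate behind the transition state.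

Now to the calculation, and first to how its figures are counted. Barriers are counted from the complex of the two partners; unless something else is named they are given in electronic energy, in the gas phase, at B3LYP-D3(BJ)/def2-SVP. Bond orders are Wiberg bond orders in the IAO basis and charges are IAO charges.

Keep your eye on the two new bonds, C11-C5 and C1-C4, as we walk up the path. At 49% of the stretch of the path in which the bonds change the electronic energy at B3LYP-D3(BJ)/def2-SVP in the gas phase is 23.2 kcal/mol above the complex of the two partners, with C11-C5 at 2.16 Å (bond order 0.35), C1-C4 at 2.19 Å (0.34).

Where is the top? The transition state comes at 54% of the stretch of the path in which the bonds change. The climb to it comes to a barrier of 23.5 kcal/mol in electronic energy above the complex of the two partners at B3LYP-D3(BJ)/def2-SVP in the gas phase. Beside that stands a barrier of 25.2 kcal/mol in electronic energy above the complex of the two partners at ωB97M-V/def2-TZVP//B3LYP-D3(BJ)/def2-SVP in the gas phase.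

On the height of the climb, the blind forecast of 26.0 kcal/mol for the barrier in electronic energy above the complex of the two partners at B3LYP-D3(BJ)/def2-SVP in the gas phase came out 2.5 kcal/mol too high. The blind forecast that the transition state would be central holds: judged by how far the bond changes have come, the transition state is central.

Which of the two bonds moves first? At the transition state, C11-C5 and C1-C4 are about equally far along. The blind forecast that C11-C5 would change before C1-C4 along the path does not hold: along the path C11-C5 and C1-C4 change together.

Beyond the top, the same two bonds remain the ones to watch. At 96% of the stretch of the path in which the bonds change the electronic energy at B3LYP-D3(BJ)/def2-SVP in the gas phase is 0.5 kcal/mol below the complex of the two partners, with C11-C5 at 1.69 Å (bond order 0.87), C1-C4 at 1.72 Å (0.86).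

And the shape of the whole path? The blind forecast that the path would run in one stage holds: along the path the bonds change in one stage.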